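We start at the reactant end of the path, with the step as drawn on the board: `C[C:7](=[O:4])[N:1](C)[SiH2:3]c1cccc(Cl)c1>>C/[C:7]([O:4][SiH2:3]c1cccc(Cl)c1)=[N:1]\C`. Take the left side atom by atom. C7 carries a methyl group, a double bond to O4 and a single bond to N1. N1 has another methyl group, and its third bond goes to Si3. Si3 carries two hydrogens and a benzene ring with a chlorine on it. Now the right side. Si3 has its two hydrogens and its ring again, and its partner is O4. O4 has a single bond to C7, and C7 has a double bond to N1. Both methyl groups stay on the atoms that carry them on the left.

As drawn, from left to right, this step is a 1,3-shift of a silyl group from nitrogen to oxygen.

One bond forms, Si3-O4, and one breaks, Si3-N1. The drawing asks for two further changes: N1-C7 rises to a double bond and C7-O4 drops to a single bond. N1, C7 and O4 form one chain on both sides, with C7 in the middle. Si3 is bonded to one end of that chain on the left and to the other end on the right.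

Now we fix our terms for the path. Unless something else is named, an energy here is an electronic energy at B3LYP-D3(BJ)/def2-SVP in the gas phase and a barrier is counted from the minimum at the reactant end of the path. For the bonds, the bond orders are of Wiberg's kind, in the IAO basis.

We look at Si3 and its two neighbours in the story, O4 and N1. At 1% of the stretch of the path in which the bonds change, the electronic energy at B3LYP-D3(BJ)/def2-SVP in the gas phase is 4.1 kcal/mol above the minimum at the reactant end of the path, with Si3-O4 at 2.51 Å (bond order 0.10), Si3-N1 at 1.81 Å (0.75).

How high is the barrier on this path? The calculation gives a barrier of 13.9 kcal/mol at B3LYP-D3(BJ)/def2-SVP in the gas phase, in electronic energy, above the minimum at the reactant end of the path. Right beside it stands a barrier of 11.5 kcal/mol at ωB97M-V/def2-TZVP//B3LYP-D3(BJ)/def2-SVP in the gas phase, in electronic energy, above the minimum at the reactant end of the path.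

Where does the transition state lie? The transition state comes at 53% of the stretch of the path in which the bonds change. The path runs in one stage.

How far have the two bonds changed at the transition state, taken on average? At the transition state the two forming and breaking bonds stand, on average, at 56% of their change in bond order; under 40% counts as early and over 60% as late, so it is central; the per cent of the stretch measures something else, the place on the way.

Which lengths and bond orders do Si3-O4 and Si3-N1 have at the middle of the stretch? At 50% of the stretch of the path in which the bonds change, the electronic energy at B3LYP-D3(BJ)/def2-SVP in the gas phase is 13.9 kcal/mol above the minimum at the reactant end of the path, with Si3-O4 at 1.92 Å (bond order 0.45), Si3-N1 at 2.03 Å (0.46). The point at 50% of that stretch is not the path's end: its energy stands 8.3 kcal/mol above the minimum at the product end of the path. Across the whole step we have a reaction energy of 5.6 kcal/mol at B3LYP-D3(BJ)/def2-SVP in the gas phase, in electronic energy, between the minima at the two ends of the path.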